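Notes to self on `C[N:6](C)[C:8](=[O:5])/[C:7](N)=[N:4]\O>>C[N:6](C)[N:4](O)[C:7](N)=[C:8]=[O:5]`. Start from what is drawn. In `C[N:6](C)[C:8](=[O:5])/[C:7](N)=[N:4]\O` the nitrogen N6 carries two methyl groups and is bonded to the carbonyl carbon C8, which bears O5. C8 is joined to C7, and C7 holds an amino group and the double bond to N4. N4 carries the hydroxyl group. In `C[N:6](C)[N:4](O)[C:7](N)=[C:8]=[O:5]` the dimethylamino nitrogen has left the carbonyl carbon and sits on N4.

Bond bookkeeping from the drawings: N6-C8 breaks, N6-N4 forms. C7-N4 drops to a single bond, and C8-C7 rises to a double bond, leaving a cumulated carbon-carbon-oxygen unit with O5 at its end. At the saddle point four of the five labelled atoms form a ring, N6, C8, C7 and N4; O5 lies outside it.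

Bookkeeping on method. The saddle point and the minima on both sides were optimised at a single level, and the remaining levels are single points on those geometries. The convention for these notes: the level is B3LYP-D3(BJ)/def2-SVP in the gas phase and the energies are given in electronic energy, unless something else is named; a barrier is counted from the minimum at the reactant end of the path.

Questions to carry along. How high is the barrier for moving N6 across to N4? What does each of the other levels give for it? What does the dispersion term do?

The barriers come as a set: on the geometries optimised at B3LYP-D3(BJ)/def2-SVP, the saddle point's and those of the minima on both sides, the barrier in electronic energy above the minimum at the reactant end of the path in the gas phase comes to 81.1 kcal/mol at B3LYP-D3(BJ)/def2-SVP, 81.7 kcal/mol at B3LYP/def2-SVP, 86.5 kcal/mol at M06-2X/def2-TZVP and 84.3 kcal/mol at ωB97M-V/def2-TZVP.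

Next, the two end points of the path. The geometry's own level yields a 62.4 kcal/mol reaction energy in electronic energy between the minima at the two ends of the path at B3LYP-D3(BJ)/def2-SVP in the gas phase. With the dispersion term left out there is a 62.2 kcal/mol reaction energy in electronic energy between the minima at the two ends of the path at B3LYP/def2-SVP//B3LYP-D3(BJ)/def2-SVP in the gas phase. The third level returns a 60.9 kcal/mol reaction energy in electronic energy between the minima at the two ends of the path at M06-2X/def2-TZVP//B3LYP-D3(BJ)/def2-SVP in the gas phase. The fourth comes to a 60.8 kcal/mol reaction energy in electronic energy between the minima at the two ends of the path at ωB97M-V/def2-TZVP//B3LYP-D3(BJ)/def2-SVP in the gas phase.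

Now the shifts in the barrier, levels in the same order. On the dispersion term: at B3LYP-D3(BJ)/def2-SVP, in electronic energy, the D3(BJ) dispersion term moves the barrier, counted from the minimum at the reactant end of the path, by 0.6 kcal/mol, which counts as about the same. Set against B3LYP-D3(BJ)/def2-SVP, M06-2X/def2-TZVP//B3LYP-D3(BJ)/def2-SVP raises the barrier, counted from the minimum at the reactant end of the path, by 5.4 kcal/mol, both in electronic energy in the gas phase. Set against B3LYP-D3(BJ)/def2-SVP, ωB97M-V/def2-TZVP//B3LYP-D3(BJ)/def2-SVP raises the barrier, counted from the minimum at the reactant end of the path, by 3.2 kcal/mol, both in electronic energy in the gas phase.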